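`CC[C:2]([CH:4]=[CH2:1])=[CH2:3].Clc1ccccc1[CH:9]=[O:6]`

The question is what the trifluoromethyl group, in place of the ethyl group on C2, does to the barrier of this reaction with the same aldehyde and to its transition state. As drawn, the varied group sits on C2 and the chlorophenyl ring sits on C9: `CC[C:2]([CH:4]=[CH2:1])=[CH2:3].Clc1ccccc1[CH:9]=[O:6]>>CC[C:2]1=[CH:4][CH2:1][C@H:9](c2ccccc2Cl)[O:6][CH2:3]1` for the ethyl member and `FC(F)(F)[C:2]([CH:4]=[CH2:1])=[CH2:3].Clc1ccccc1[CH:9]=[O:6]>>FC(F)(F)[C:2]1=[CH:4][CH2:1][C@@H:9](c2ccccc2Cl)[O:6][CH2:3]1` for the trifluoromethyl member. Two bonds form, C1-C9 and C3-O6. C2 gains no new bond of its own, but it is bonded to C3, and C3 is the end of the diene that meets O6. The varied group therefore stands next to an atom that gains a bond. At the other end of the diene, C1 meets C9. C4-C2 rises to a double bond. C1-C4 drops to a single bond, C2-C3 drops to a single bond and C9-O6 drops to a single bond. The drawn product holds a ring of six atoms, one of them oxygen.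

The forecaster reasoned that the aldehyde would be the electrophile and that C1 of the diene would attack C9. It reasoned that an ethyl group would push density into the diene and concentrate nucleophilic character at C1, which is probably the wrong end, since an alkyl group on C2 normally makes C3 the more nucleophilic one. It also reasoned that a trifluoromethyl group would withdraw density from the diene and blunt C1. The forecaster expected the ethyl member to have the lower barrier, and it guessed a definite gap between the two.

Unless something else is named, an energy here is an electronic energy at ωB97M-V/def2-TZVP on geometries from B3LYP-D3(BJ)/def2-SVP in the gas phase and a barrier is counted from the separated molecules. The blind forecast that the ethyl member would have the lower barrier does not hold: the barrier in electronic energy above the separated molecules at ωB97M-V/def2-TZVP//B3LYP-D3(BJ)/def2-SVP in the gas phase for the trifluoromethyl member, 20.9 kcal/mol, is lower than that for the ethyl member, 23.7 kcal/mol. As for the gap, the blind forecast of 4.0 kcal/mol for the gap by which the ethyl member would lie below the other, both barriers taken in electronic energy above the separated molecules at ωB97M-V/def2-TZVP//B3LYP-D3(BJ)/def2-SVP in the gas phase, came out 6.8 kcal/mol too large. From one member to the other, the barrier in electronic energy above the separated molecules at ωB97M-V/def2-TZVP//B3LYP-D3(BJ)/def2-SVP in the gas phase of the trifluoromethyl member lies 2.8 kcal/mol below that of the ethyl member. A second pair of barriers stands beside these: the barrier in electronic energy above the separated molecules at B3LYP-D3(BJ)/def2-SVP in the gas phase for the trifluoromethyl member, 14.9 kcal/mol, is lower than that for the ethyl member, 17.8 kcal/mol.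

The answer now turns to the two transition states, and bond orders are Wiberg bond orders in the IAO basis and charges are IAO charges, at B3LYP-D3(BJ)/def2-SVP. The varied group stands on C2, and C2 is bonded to C3. The bond to look at now is C3-O6. In the calculation, C3-O6 at the transition state of the trifluoromethyl member, 1.91 Å, is shorter than that bond at the transition state of the ethyl member, 1.97 Å. At the other end of the diene, C1-C9 at the transition state of the trifluoromethyl member, 2.14 Å, is longer than that bond at the transition state of the ethyl member, 2.08 Å. How evenly do these two bonds form in the trifluoromethyl member? C3-O6 and C1-C9 are about equally far along at the transition state of the trifluoromethyl member. Where do the two saddle points stand on the path? The transition state is central in both members.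

What charge sits on C3, the atom next to C2? The two optimised structures carry C3 with a charge of -0.13 e at the transition state of the ethyl member and C3 with a charge of -0.11 e at the transition state of the trifluoromethyl member. For the other reacting atoms, the two members are about the same in the charge on C1, the charge on C9 and the charge on O6, all at the transition state.

Where does each step end? The reaction energy in electronic energy between the separate, relaxed molecules of the two sides at ωB97M-V/def2-TZVP//B3LYP-D3(BJ)/def2-SVP in the gas phase for the ethyl member, -27.5 kcal/mol, is higher than that for the trifluoromethyl member, -29.0 kcal/mol.

Which distance at the transition state goes with the barrier in this pair?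

In this pair the lower barrier in electronic energy above the separated molecules at ωB97M-V/def2-TZVP//B3LYP-D3(BJ)/def2-SVP in the gas phase goes with the shorter C3-O6 distance at the transition state.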